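Start with what the drawing alone tells. In `C1CC12[CH:5]=[CH:4][CH:2]=[CH:3]2` the four carbons C5, C4, C2 and C3 make up a diene held inside a five-membered ring. The fifth ring atom is a spiro carbon that also belongs to a cyclopropane, and it is bonded to both C5 and C3, the two ends of the diene. The other molecule, `[CH2:6]=[CH2:8]`, is ethene, with nothing but hydrogen on C6 and C8.

What must change to reach `C1CC12[C@H:5]1[CH:4]=[CH:2][C@@H:3]2[CH2:8][CH2:6]1`? C5-C6 forms and C3-C8 forms. C5-C4 drops to a single bond, and C2-C3 drops to a single bond too. C4-C2 rises to a double bond, and C6-C8 drops to a single bond. The cyclopropane is drawn the same on both sides. At the saddle point the reacting atoms form a ring of six atoms.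

The geometries of that saddle point and of the minima on both sides were optimised at B3LYP-D3(BJ)/def2-SVP, and every other level named below is a single point on them. What has to be fixed before any energy means something? The convention: energies are given in electronic energy at B3LYP-D3(BJ)/def2-SVP in the gas phase, unless something else is named, and a barrier is counted from the separated molecules.

How high is the climb at the geometry's own level? The calculation gives a 15.4 kcal/mol barrier in electronic energy above the separated molecules at B3LYP-D3(BJ)/def2-SVP in the gas phase. What remains of that number when the dispersion term is left out? Then the calculation gives a 23.4 kcal/mol barrier in electronic energy above the separated molecules at B3LYP/def2-SVP//B3LYP-D3(BJ)/def2-SVP in the gas phase. And with another basis set? The calculation gives a 19.1 kcal/mol barrier in electronic energy above the separated molecules at B3LYP-D3(BJ)/def2-TZVP//B3LYP-D3(BJ)/def2-SVP in the gas phase. With another functional in the original basis set, it gives a 12.5 kcal/mol barrier in electronic energy above the separated molecules at PBE0-D3(BJ)/def2-SVP//B3LYP-D3(BJ)/def2-SVP in the gas phase. The last level on these geometries yields a 20.3 kcal/mol barrier in electronic energy above the separated molecules at ωB97M-V/def2-TZVP//B3LYP-D3(BJ)/def2-SVP in the gas phase.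

What do the same levels say of the energy between the two sides? The geometry's own level yields a reaction energy in electronic energy between the separate, relaxed molecules of the two sides at B3LYP-D3(BJ)/def2-SVP in the gas phase that comes to -25.9 kcal/mol. The next calculation gives a reaction energy in electronic energy between the separate, relaxed molecules of the two sides at B3LYP/def2-SVP//B3LYP-D3(BJ)/def2-SVP in the gas phase that comes to -19.0 kcal/mol. Then comes a reaction energy in electronic energy between the separate, relaxed molecules of the two sides at B3LYP-D3(BJ)/def2-TZVP//B3LYP-D3(BJ)/def2-SVP in the gas phase that comes to -18.8 kcal/mol. After that the calculation gives a reaction energy in electronic energy between the separate, relaxed molecules of the two sides at PBE0-D3(BJ)/def2-SVP//B3LYP-D3(BJ)/def2-SVP in the gas phase that comes to -36.3 kcal/mol. The series closes with a reaction energy in electronic energy between the separate, relaxed molecules of the two sides at ωB97M-V/def2-TZVP//B3LYP-D3(BJ)/def2-SVP in the gas phase that comes to -27.8 kcal/mol.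

Now, how far does the barrier move against the geometry's own level, and which way? For the dispersion term the calculation finds that at B3LYP-D3(BJ)/def2-SVP, in electronic energy, the D3(BJ) dispersion term lowers the barrier, counted from the separated molecules, by 8.0 kcal/mol. Set against B3LYP-D3(BJ)/def2-SVP, B3LYP-D3(BJ)/def2-TZVP//B3LYP-D3(BJ)/def2-SVP raises the barrier, counted from the separated molecules, by 3.6 kcal/mol, both in electronic energy in the gas phase. Set against B3LYP-D3(BJ)/def2-SVP, PBE0-D3(BJ)/def2-SVP//B3LYP-D3(BJ)/def2-SVP lowers the barrier, counted from the separated molecules, by 2.9 kcal/mol, both in electronic energy in the gas phase. Set against B3LYP-D3(BJ)/def2-SVP, ωB97M-V/def2-TZVP//B3LYP-D3(BJ)/def2-SVP raises the barrier, counted from the separated molecules, by 4.8 kcal/mol, both in electronic energy in the gas phase.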